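`CC(=O)O/[CH:9]=[CH:5]/[C:1](C)=[CH2:2].C[C:3]#[C:4]C#N`

I start with what sits on the reacting atoms. The ester oxygen hangs on C9, a methyl sits on C1, and C2 is a bare methylene end. On the other partner, a methyl sits on C3 and a cyano group on C4. I write the step down as drawn: `CC(=O)O/[CH:9]=[CH:5]/[C:1](C)=[CH2:2].C[C:3]#[C:4]C#N>>CC(=O)O[C@H:9]1[CH:5]=[C:1](C)[CH2:2][C:3](C)=[C:4]1C#N`. Two bonds form, C2-C3 and C9-C4. The product carries a six-membered ring. C1-C5 rises to a double bond, while C2-C1 and C5-C9 each drop to a single bond and C3-C4 drops from a triple to a double bond. As drawn, from left to right, this step is a Diels-Alder reaction with an alkyne as the dienophile.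

From these structures the forecaster reasoned that the ester oxygen would raise the filled orbital of the diene. It reasoned that the cyano group would pull on the alkyne. The forecaster judged that this polarity match should keep the barrier down. Against that, the methyl on C3 should hinder the forming C2-C3 bond, and the alkyne should be harder to polarize than a comparable alkene. For the reaction energy, the forecaster reasoned that turning pi bonds into two sigma bonds should release energy. It expected an alkyne to release more than an alkene would. It thought the lost conjugation between diene and ester oxygen should temper this slightly.

Now I need a number. What follows is electronic energy at ωB97M-V/def2-TZVP on geometries from B3LYP-D3(BJ)/def2-SVP in the gas phase, with each barrier counted from the separated molecules, wherever nothing else is named. The calculation gives a barrier that comes to 19.2 kcal/mol above the separated molecules, in electronic energy at ωB97M-V/def2-TZVP//B3LYP-D3(BJ)/def2-SVP in the gas phase. The blind forecast of 24.0 kcal/mol for the barrier in electronic energy above the separated molecules at ωB97M-V/def2-TZVP//B3LYP-D3(BJ)/def2-SVP in the gas phase lies 4.8 kcal/mol over the calculated value.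

I go through the kinds of energy one at a time. Zero-point energy is the vibrational energy a molecule keeps even in its lowest state. With that term included, I get a barrier that comes to 20.4 kcal/mol above the separated molecules, in electronic energy with zero-point energy at ωB97M-V/def2-TZVP//B3LYP-D3(BJ)/def2-SVP in the gas phase. Enthalpy comes next, and I read a barrier that comes to 19.8 kcal/mol above the separated molecules, in enthalpy at ωB97M-V/def2-TZVP//B3LYP-D3(BJ)/def2-SVP in the gas phase. Then I move to free energy and land on a barrier that comes to 32.9 kcal/mol above the separated molecules, in free energy (harmonic, 1 atm) at ωB97M-V/def2-TZVP//B3LYP-D3(BJ)/def2-SVP in the gas phase. The low modes get their own treatment, which brings me to a barrier that comes to 33.2 kcal/mol above the separated molecules, in free energy (low modes after Grimme, 1 atm) at ωB97M-V/def2-TZVP//B3LYP-D3(BJ)/def2-SVP in the gas phase. Changing the standard state, I arrive at a barrier that comes to 31.0 kcal/mol above the separated molecules, in free energy (harmonic, 1 M) at ωB97M-V/def2-TZVP//B3LYP-D3(BJ)/def2-SVP in the gas phase. With both changes in place, I reach a barrier that comes to 31.3 kcal/mol above the separated molecules, in free energy (low modes after Grimme, 1 M) at ωB97M-V/def2-TZVP//B3LYP-D3(BJ)/def2-SVP in the gas phase.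

Now the zero. So far I have counted from the separated molecules. The two partners also form a complex. Counted from it, the climb is a barrier that comes to 22.5 kcal/mol above the complex of the two partners, in electronic energy at ωB97M-V/def2-TZVP//B3LYP-D3(BJ)/def2-SVP in the gas phase. The free-energy count from that complex comes out as a barrier that comes to 26.2 kcal/mol above the complex of the two partners, in free energy (harmonic, 1 M) at ωB97M-V/def2-TZVP//B3LYP-D3(BJ)/def2-SVP in the gas phase. I compare the two zeros once more. Counted from the complex of the two partners the barrier in electronic energy at B3LYP-D3(BJ)/def2-SVP in the gas phase is 4.5 kcal/mol higher than counted from the separated molecules. One caution: in a basis of this size each partner borrows the other's basis functions once the two are close, which lowers the complex and the transition state by a few kcal/mol against the separated molecules (basis-set superposition).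

Now I follow the step to its end. I find a reaction energy of -64.4 kcal/mol between the separate, relaxed molecules of the two sides, in electronic energy at ωB97M-V/def2-TZVP//B3LYP-D3(BJ)/def2-SVP in the gas phase. The blind forecast of -48.0 kcal/mol for the reaction energy in electronic energy between the separate, relaxed molecules of the two sides at ωB97M-V/def2-TZVP//B3LYP-D3(BJ)/def2-SVP in the gas phase lies 16.4 kcal/mol over the calculated value. The path has a reaction energy of -61.1 kcal/mol between the minima at the two ends of the path, in electronic energy at ωB97M-V/def2-TZVP//B3LYP-D3(BJ)/def2-SVP in the gas phase. I also have a reaction energy of -57.4 kcal/mol between the minima at the two ends of the path, in electronic energy at B3LYP-D3(BJ)/def2-SVP in the gas phase.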